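A: `C=[C:1]([CH:3]=O)/[CH:4]=[C:2](/N)[CH3:9]>>C=[C:1]=[CH:4][C:2](N)=[CH2:9].O=[CH2:3]` is the first reaction, and `[H]/N=[CH:6]/[N:11](N)[C:13](=C)[NH:8]C>>[H]/N=[CH:6]/[NH:8]C.C=[C:13]=[N:11]N` is the second reaction.

B: Start with the first reaction and tell me what hangs on C1.

A: The reactant is `C=[C:1]([CH:3]=O)/[CH:4]=[C:2](/N)[CH3:9]`, an open chain. C1 carries three things: a terminal methylene group through a double bond, the formyl group whose carbon is C3, and the chain carbon C4. C4 is doubly bonded to C2, and C2 bears an amino group and the methyl group whose carbon is C9. H9 is one of the three hydrogens on that methyl carbon.

B: The formyl carbon C3 and the methyl carbon C9 are the two ends of the chain C3, C1, C4, C2, C9. Name the bonds that change.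

A: Two bonds break and one forms. C9-H9 breaks and C3-H9 forms: the hydrogen passes from the methyl carbon to the formyl carbon. C1-C3 breaks, and the formyl group leaves with the extra hydrogen. Along the chain, C9-C2 rises to a double bond, C2-C4 drops to a single bond, and C1-C4 rises to a double bond.

B: Count the ring at the saddle point for me, starting from H9.

A: H9, C9, C2, C4, C1 and C3: the reacting atoms form a ring of six.

B: And the products around C1?

A: `C=[C:1]=[CH:4][C:2](N)=[CH2:9]` keeps the terminal methylene on C1 and now has a second double bond from C1 to C4, two cumulated double bonds on one carbon. C2 keeps its amino group, and C9 has become a methylene end. The other fragment is `O=[CH2:3]`, formaldehyde, with the former H9 on C3. Nine bonds to hydrogen stand in the reactant: two on the terminal methylene, one on C3, one on C4, three on C9 and two on the amino nitrogen. The level is ωB97M-V/def2-TZVP on geometries from B3LYP-D3(BJ)/def2-SVP in the gas phase throughout; each barrier is counted from the minimum at the reactant end of the path. Temperature 298.15 K; zero-point and thermal terms from a frequency calculation at B3LYP-D3(BJ)/def2-SVP. For the first reaction, in kcal/mol: 73.9 in electronic energy, 69.8 with zero-point energy, 69.4 as an enthalpy, 70.7 as a free energy (harmonic, 1 atm), 70.4 as a free energy (low modes after Grimme, 1 M).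

B: Now the second reaction; begin at N11.

A: The reactant is `[H]/N=[CH:6]/[N:11](N)[C:13](=C)[NH:8]C`. N11 is bonded to three heavy atoms: the carbon C6, an amino nitrogen, and the carbon C13. C6 carries one hydrogen and a double bond to an imine nitrogen that itself bears a hydrogen. C13 carries a terminal methylene group through a double bond and the nitrogen N8, which bears one hydrogen and a methyl group.

B: N8 reaches C6 by way of C13 and N11. List the bonds.

A: N8-C6 forms, N11-C6 breaks and N8-C13 breaks: one bond forms and two break. N11-C13 rises to a double bond. The imine-bearing carbon C6 moves from N11 to N8, and every hydrogen stays on the atom that held it.

B: The ring at that saddle point, through C13, please.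

A: C6, N11, C13 and N8: the reacting atoms form a ring of four. `[H]/N=[CH:6]/[NH:8]C` is an amidine in which C6 lies between the imine nitrogen and the methylamino nitrogen N8. `C=[C:13]=[N:11]N` has C13 in the middle of two cumulated double bonds, one to the terminal methylene and one to N11, and N11 keeps its amino group. Ten bonds to hydrogen stand in the reactant: one on the imine nitrogen, one on C6, two on the amino nitrogen, two on the terminal methylene, one on N8 and three on the methyl group. For the second reaction, in kcal/mol: 73.0 in electronic energy, 70.8 with zero-point energy, 70.6 as an enthalpy, 71.4 as a free energy (harmonic, 1 atm), 71.1 as a free energy (low modes after Grimme, 1 M).

B: Each chain, the one with the formyl group and the one with the methylamino group, goes in as a single molecule.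

A: A move of the standard state from 1 atm to 1 M changes neither free-energy barrier: one species goes in and one saddle point comes out in each reaction. What is left of the last step once the standard state is set aside, -0.3 in the first reaction and -0.3 kcal/mol in the second, is the low modes' treatment after Grimme.

B: Compare the two drawings now, beginning with the terminal methylene groups.

A: Both reactants are open chains with a terminal methylene group and an amino group. Both end in a fragment with two cumulated double bonds on one carbon, next to a second fragment. In both, two bonds break and one forms. The chain of the first reaction has six carbons, one oxygen and one nitrogen; the chain of the second has four carbons and four nitrogens. The ring of reacting atoms has six members in the first reaction and four in the second. What changes hands is a hydrogen in the first reaction and a carbon with its imine group in the second. Read off the two drawings, one or more of the bonds that form or break in the first reaction end at a hydrogen atom, in the second reaction none does; both start from one molecule and end as more than one. For the passage of H9 from the methyl carbon to the formyl carbon, the first reaction's zero-point step, -4.1 kcal/mol, lies between the first and the last tenth of the 830 reactions from one molecule, where a hydrogen goes from carbon to carbon: median -3.7, first and last tenth -5.2 and -2.7 kcal/mol. With the amidine carbon C6 handed from N11 to N8, the second reaction's zero-point step, -2.2 kcal/mol, lies between the first and the last tenth of the 2,894 reactions from one molecule with no hydrogen among the atoms whose bonds form or break, whose changing bonds close a ring of four: median -1.9, first and last tenth -3.3 and -0.8 kcal/mol. Putting the hydrogen transfer beside the nitrogen exchange, with zero-point energy the first reaction's barrier changes by -4.1 and the second reaction's by -2.2 kcal/mol: the lower step, by 1.9 kcal/mol, is the first reaction's.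

B: Around C9-H9, the bond to hydrogen that breaks, the first reaction has nine modes above 2,500 cm-1 in the reactant and eight at the saddle point; the second has ten and ten; in both the first count equals the number of bonds to hydrogen atoms; the first reaction has one such mode fewer at its saddle point and one bond to hydrogen that breaks, C9-H9; the second reaction has none fewer and none that breaks.

A: Divided along the bonds to hydrogen, the first reaction's zero-point step has -4.5 from the modes above 2,500 cm-1 and +0.4 kcal/mol from all other modes together, the second's +0.1 and -2.3 kcal/mol: the part of the modes above 2,500 cm-1 is the lower in the first reaction, by 4.6 kcal/mol. In our pair, a hydrogen transfer beside an exchange among carbon and nitrogen atoms, the zero-point step is the lower where a hydrogen is among the atoms whose bonds form or break, as in 78 of 100 pairs of this kind. The modes above 2,500 cm-1 are the stretches of the bonds to hydrogen; in the first reaction the hydrogen whose bond breaks has no such stretch at the saddle point, and that stretch's zero-point energy comes off the barrier.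

B: Placing the expulsion of formaldehyde next to the hand-over of the amidine group, the two barriers lie within 1.0 kcal/mol of each other at both ends of the series, in electronic energy and in free energy (low modes after Grimme, 1 M).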